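The ring in which the bonds change at the saddle point of the step `N#C[c:7]1[cH:8][cH:4]o[cH:9]1.O=C1C=CC(=O)[CH:5]=[C:2]1Br>>N#C[C:7]1=[CH:8][C@H:4]2O[C@@H:9]1[C@:2]1(Br)C(=O)C=CC(=O)[C@H:5]21` holds six atoms: C4, C8, C7, C9, C2 and C5. As drawn, from left to right, this step is a Diels-Alder reaction. One reactant is a five-membered ring containing one oxygen, with C4 and C9 as the two carbons bonded to that oxygen, and the cyano group stands on C7, next to C9. The other reactant is a six-membered ring with two carbonyl groups; its C5-C2 double bond carries bromine on C2 and hydrogen on C5. Reading across the arrow, C4-C5 and C9-C2 are the two new bonds, and in the product the oxygen bridges C4 and C9. C8-C7 rises to a double bond. C4-C8 drops to a single bond, as do C7-C9 and C5-C2. C2 keeps its bromine and C5 its hydrogen. The transition state has the exo shape: the ring that holds C5 and C2 points away from C8 and C7, the two inner carbons of the diene.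

The saddle point and the minima on both sides were optimised at B3LYP-D3(BJ)/def2-SVP, and every other level named here is a single point on those structures. How high is the barrier of this step, what is its reaction energy, and how far do these numbers differ from level to level? What follows is electronic energy at B3LYP-D3(BJ)/def2-SVP in the gas phase, with each barrier counted from the separated molecules, wherever nothing else is named. For the climb to the saddle point, the calculation gives a 17.1 kcal/mol barrier above the separated molecules, in electronic energy at B3LYP-D3(BJ)/def2-SVP in the gas phase. Between reactants and product comes a reaction energy of -5.8 kcal/mol between the separate, relaxed molecules of the two sides, in electronic energy at B3LYP-D3(BJ)/def2-SVP in the gas phase.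

A different basis set is the next step, with the functional kept, and the same structures yield a 16.6 kcal/mol barrier above the separated molecules, in electronic energy at B3LYP-D3(BJ)/6-31G(d)//B3LYP-D3(BJ)/def2-SVP in the gas phase. The two sides of the reaction are then separated by a reaction energy of -7.2 kcal/mol between the separate, relaxed molecules of the two sides, in electronic energy at B3LYP-D3(BJ)/6-31G(d)//B3LYP-D3(BJ)/def2-SVP in the gas phase. Set against B3LYP-D3(BJ)/def2-SVP, B3LYP-D3(BJ)/6-31G(d)//B3LYP-D3(BJ)/def2-SVP moves the barrier, counted from the separated molecules, by 0.5 kcal/mol: the two values count as about the same; both barriers are in electronic energy in the gas phase. A different functional on the basis set of the optimisation brings a 12.9 kcal/mol barrier above the separated molecules, in electronic energy at PBE0-D3(BJ)/def2-SVP//B3LYP-D3(BJ)/def2-SVP in the gas phase. With it comes a reaction energy of -14.3 kcal/mol between the separate, relaxed molecules of the two sides, in electronic energy at PBE0-D3(BJ)/def2-SVP//B3LYP-D3(BJ)/def2-SVP in the gas phase. Set against B3LYP-D3(BJ)/def2-SVP, PBE0-D3(BJ)/def2-SVP//B3LYP-D3(BJ)/def2-SVP lowers the barrier, counted from the separated molecules, by 4.2 kcal/mol; both barriers are in electronic energy in the gas phase.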